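The forecaster saw the two drawn structures, the bonds that change, the level of theory and the medium; it saw no energy, no length and no bond order from the calculation. The structures are these. The open chain `c1coc([C:7](/[CH:4]=[CH:6]\[CH:8]=[CH2:1])=[O:5])n1` carries an oxazolyl ring on the carbonyl carbon C7, and from C7 the chain runs through C4, C6 and C8 to the terminal methylene carbon C1. In the product `c1coc([C:7]2=[CH:4][CH:6]=[CH:8][CH2:1][O:5]2)n1` the carbonyl oxygen O5 is joined to C1, so a six-membered ring has closed. C1-O5 forms. C8-C6 rises to a double bond and C4-C7 rises to a double bond. C1-C8 drops to a single bond, C6-C4 drops to a single bond, and C7-O5 drops to a single bond.

The forecaster reasoned that the geometry drawn at the internal double bond already lets C1 and O5 approach each other. It reasoned that the cost should therefore lie in turning the carbonyl group and the terminal alkene toward each other and then in the reorganisation of the six electrons. The forecaster thought that a closure onto oxygen should be easier than the closure of an all-carbon triene, because the carbonyl oxygen would be a good nucleophilic end and the new bond and the enol ether would be comparatively stable. The oxazolyl group was expected to help the developing double bond at C7 and so to ease the barrier slightly, and its influence on the two reacting ends was expected to be indirect. On the geometry, the forecaster argued that the forming bond should still be long at the transition state, yet inside the range of a mere contact. From that length the forecaster concluded that the saddle point would be central.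

The optimised saddle point is a true one, with a single imaginary frequency of 474i cm-1. Its reacting ends stand close, with C1-O5 at 1.97 Å at the transition state, against C1-O5 at 1.43 Å at the product end of the path. On this distance, the blind forecast of 2.05 Å for C1-O5 at the transition state was 0.08 Å too long, which counts as a hit.

How far have the bonds come at that point? A convention is needed here: by bond order is meant the Wiberg bond order in the IAO basis, by charge the IAO charge, at B3LYP-D3(BJ)/def2-SVP. The new bond appears as C1-O5 with a bond order of 0.39 at the transition state, and the carbonyl bond as C7-O5 with a bond order of 1.48. Along the carbon chain the calculation finds C1-C8 with a bond order of 1.43, C8-C6 with a bond order of 1.41 and C6-C4 with a bond order of 1.42. The bond next to the ring substituent is C4-C7 with a bond order of 1.27. As a share of the whole change, C1-O5 stands at 38% of its change in bond order. Along the path the bonds change in one stage. The blind forecast that the transition state would be central does not hold: the saddle point is early.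

The remaining question is the height of the saddle point. For the energies, barriers are counted from the minimum at the reactant end of the path; unless something else is named they are given in electronic energy, in the gas phase, at ωB97M-V/def2-TZVP//B3LYP-D3(BJ)/def2-SVP. The ring closure has a reaction energy in electronic energy between the minima at the two ends of the path at ωB97M-V/def2-TZVP//B3LYP-D3(BJ)/def2-SVP in the gas phase that comes to -7.6 kcal/mol. The climb to the saddle point comes out as a 17.3 kcal/mol barrier in electronic energy above the minimum at the reactant end of the path at ωB97M-V/def2-TZVP//B3LYP-D3(BJ)/def2-SVP in the gas phase. Regarding that height, the blind forecast of 24.0 kcal/mol for the barrier in electronic energy above the minimum at the reactant end of the path at ωB97M-V/def2-TZVP//B3LYP-D3(BJ)/def2-SVP in the gas phase was 6.7 kcal/mol too high.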